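Take the reaction as drawn, `C=C/[CH:5]=[N+:8](\C)[CH2-:6].C1CC1[C:7]#[CH:9]>>C=C[C@@H:5]1[N:8](C)[CH2:6][C:7](C2CC2)=[CH:9]1`, and look at what sits on each reacting atom. C5 carries a vinyl group and a hydrogen, and it is double-bonded to N8. N8 bears a methyl group and the formal positive charge. C6 is a methylene end with the formal negative charge. On the other partner, C7 carries a cyclopropyl group and C9 carries only a hydrogen, and these two atoms share a triple bond.

The step drawn here, read from left to right, is a 1,3-dipolar cycloaddition of an azomethine ylide to an alkyne.

Which bonds change as drawn? C5-C9 forms, C6-C7 forms, C5-N8 drops to a single bond, and C7-C9 drops to a double bond. The new ring holds five atoms: N8, C5, C9, C7 and C6.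

How high should the barrier be? The forecaster reasoned that the dipole was a reactive, high-energy species. The forecaster judged that the alkyne would be only weakly activated, since the cyclopropyl group was a weak donor. The forecaster assumed that the vinyl conjugation would be partly surrendered on the way up, and that this would add to the barrier. And the reaction energy? The forecaster reasoned that two pi bonds would become two sigma bonds. It thought the loss of zwitterionic character would add further driving force.

Before any energy, fix the convention: unless the sentence names something else, read every energy as electronic energy at ωB97M-V/def2-TZVP on geometries from B3LYP-D3(BJ)/def2-SVP in the gas phase and every barrier as measured from the separated molecules.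

So how high is the saddle point? The calculation gives a barrier that comes to 1.4 kcal/mol above the separated molecules, in electronic energy at ωB97M-V/def2-TZVP//B3LYP-D3(BJ)/def2-SVP in the gas phase. The blind forecast of 12.0 kcal/mol for the barrier in electronic energy above the separated molecules at ωB97M-V/def2-TZVP//B3LYP-D3(BJ)/def2-SVP in the gas phase came out 10.6 kcal/mol too high. Change the starting point and you get a barrier that comes to 6.1 kcal/mol above the complex of the two partners, in electronic energy at ωB97M-V/def2-TZVP//B3LYP-D3(BJ)/def2-SVP in the gas phase.

Now go through the kinds of energy one by one. What does zero-point energy do? Going from electronic energy to electronic energy with zero-point energy at B3LYP-D3(BJ)/def2-SVP in the gas phase raises the barrier, counted from the separated molecules, by 1.3 kcal/mol. The saddle point then shows a barrier that comes to 2.7 kcal/mol above the separated molecules, in electronic energy with zero-point energy at ωB97M-V/def2-TZVP//B3LYP-D3(BJ)/def2-SVP in the gas phase. And enthalpy? Here you read a barrier that comes to 2.3 kcal/mol above the separated molecules, in enthalpy at ωB97M-V/def2-TZVP//B3LYP-D3(BJ)/def2-SVP in the gas phase. Going from electronic energy to enthalpy at B3LYP-D3(BJ)/def2-SVP in the gas phase moves the barrier, counted from the separated molecules, by 0.9 kcal/mol: the two values count as about the same.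

Next comes free energy, where you find a barrier that comes to 14.6 kcal/mol above the separated molecules, in free energy (harmonic, 1 atm) at ωB97M-V/def2-TZVP//B3LYP-D3(BJ)/def2-SVP in the gas phase. Going from electronic energy to free energy (harmonic, 1 atm) at B3LYP-D3(BJ)/def2-SVP in the gas phase raises the barrier, counted from the separated molecules, by 13.2 kcal/mol.

What about the soft vibrations? The treatment of low modes after Grimme gives each vibration an entropy between that of a harmonic oscillator and that of a free rotor, the softer the vibration the closer to the rotor, while zero-point energy and enthalpy stay harmonic. That treatment yields a barrier that comes to 15.6 kcal/mol above the separated molecules, in free energy (low modes after Grimme, 1 atm) at ωB97M-V/def2-TZVP//B3LYP-D3(BJ)/def2-SVP in the gas phase.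

Last, the standard state. The harmonic treatment yields a barrier that comes to 12.7 kcal/mol above the separated molecules, in free energy (harmonic, 1 M) at ωB97M-V/def2-TZVP//B3LYP-D3(BJ)/def2-SVP in the gas phase. The Grimme treatment yields a barrier that comes to 13.7 kcal/mol above the separated molecules, in free energy (low modes after Grimme, 1 M) at ωB97M-V/def2-TZVP//B3LYP-D3(BJ)/def2-SVP in the gas phase.

Where does the step lead? The path ends with a reaction energy that comes to -76.2 kcal/mol between the minima at the two ends of the path, in electronic energy at ωB97M-V/def2-TZVP//B3LYP-D3(BJ)/def2-SVP in the gas phase. Beside it stands a reaction energy that comes to -69.5 kcal/mol between the minima at the two ends of the path, in electronic energy at B3LYP-D3(BJ)/def2-SVP in the gas phase. You also have a reaction energy that comes to -82.8 kcal/mol between the separate, relaxed molecules of the two sides, in electronic energy at ωB97M-V/def2-TZVP//B3LYP-D3(BJ)/def2-SVP in the gas phase. The blind forecast of -62.0 kcal/mol for the reaction energy in electronic energy between the separate, relaxed molecules of the two sides at ωB97M-V/def2-TZVP//B3LYP-D3(BJ)/def2-SVP in the gas phase came out 20.8 kcal/mol too high.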